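Which bonds have to be made and broken between the labelled atoms in `O=c1o[cH:5][cH:9][c:6](-c2ccccc2)[cH:3]1.CC(=O)[C:8]#[CH:2]>>CC(=O)[C:8]1=[CH:2][C@@H:5]2OC(=O)[C@H:3]1[C:6](c1ccccc1)=[CH:9]2`, and what stands at each of these atoms? The step drawn here, read from left to right, is a Diels-Alder reaction of a 2-pyrone with an alkyne.

Two new bonds form, C3-C8 and C5-C2. No drawn bond breaks. C3-C6 and C9-C5 are the two carbon-carbon double bonds of the pyrone ring, and each drops to a single bond. C6-C9, the single bond that joins them, rises to a double bond. C8-C2 is a triple bond in the alkyne and a double bond in the product.

The pyrone is a six-membered ring of five carbons and one oxygen. C5 is bonded to the ring oxygen and carries one hydrogen. C3 also carries one hydrogen and is bonded to the carbonyl carbon of the ring. C9 carries one hydrogen, and C6 carries a phenyl group. In the alkyne, C8 carries an acetyl group and C2 carries one hydrogen. The hydrogen-bearing end of the alkyne is thus joined to the carbon next to the ring oxygen, and the acetyl-bearing end to the carbon next to the carbonyl carbon.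

The product is bicyclic, with C3 and C5 as its bridgeheads, both drawn as stereocentres. Three bridges of two atoms link them: C8 and C2, C6 and C9, and the ring oxygen with the carbonyl carbon. The six carbons C3, C8, C2, C5, C9 and C6 make up a six-membered carbocycle.

One level serves throughout, B3LYP-D3(BJ)/def2-SVP, and the energies are electronic; the geometries are those optimised in the gas phase, and a solvent model enters by single-point energies on them; the zero of every barrier is the separated molecules. This step's barrier stands at 13.9 kcal/mol in the gas phase and at 14.5 kcal/mol in a conductor-like polarizable continuum model of toluene; that makes a shift of +0.6 kcal/mol. Looking at all 389 counted steps of this class, eight of ten shifts lie from +0.3 kcal/mol to +1.2 kcal/mol, around a median of +0.7 kcal/mol; this step belongs to those counted and lies within that span. With a further step of the class in view, the class's rule gives that step's barrier in the conductor-like model of toluene as the one in the gas phase plus 0.7 kcal/mol, plus or minus 0.5 kcal/mol, the span's greatest distance from the median; the margin speaks of the shift alone and leaves open whether the continuum model is right; more than half of the median shift is margin here (0.5 kcal/mol of 0.7 kcal/mol): the direction carries to a further step, the size much less so. Carried out on this step, the rule gives 13.9 kcal/mol plus 0.7 kcal/mol, that is 14.6 kcal/mol, and the calculation in the conductor-like model of toluene has 14.5 kcal/mol, so that 0.1 kcal/mol lies between the two, inside the margin; with nothing added the gap would be 0.6 kcal/mol.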